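`Fc1c(F)c(F)c([C:4]#[N+:1][S-:2])c(F)c1F.CO[C:6]#[C:5]C`

In the nitrile sulfide, C4 carries a pentafluorophenyl ring and is joined by a triple bond to N1, which bears the formal positive charge and is bonded to the terminal sulfur S2, which bears the formal negative charge. Its partner is an unsymmetrical alkyne: C6 carries a methoxy group and C5 carries a methyl group. The reaction as drawn is `Fc1c(F)c(F)c([C:4]#[N+:1][S-:2])c(F)c1F.CO[C:6]#[C:5]C>>CO[c:6]1[c:4](-c2c(F)c(F)c(F)c(F)c2F)[n:1][s:2][c:5]1C`.

Every atom of both reactants reappears in the product, so this is an addition in which no fragment leaves. The product is an isothiazole, a five-membered ring with sulfur and nitrogen side by side. Reading round that ring from sulfur gives S2, N1, C4, C6 and C5, and C5 closes back onto S2. Two bonds must form for this: C4-C6 joins the carbon end of the nitrile sulfide to the alkyne carbon that bears the methoxy group, and S2-C5 joins its sulfur end to the alkyne carbon that bears the methyl group. Seen from the nitrile sulfide, the two atoms at its ends, C4 and S2, take up the new bonds, and N1, in the middle, takes up none. Seen from the alkyne, each carbon gains one new partner: C6 gains C4, and C5 gains S2.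

The drawing also fixes the orientation of the alkyne in the product: the methoxy group stands on the ring carbon next to the one bearing the pentafluorophenyl ring, and the methyl group stands on the ring carbon next to sulfur. Both triple bonds of the reactants are gone from the drawn product: C4-N1 is now a ring bond between carbon and nitrogen, and C6-C5 is a ring bond between two carbons. The pentafluorophenyl ring, with its five fluorine atoms, is bonded to C4 on both sides of the arrow, and the methoxy and methyl groups likewise stay on C6 and C5.

Energies are electronic, at B3LYP-D3(BJ)/def2-SVP; the barrier is counted from the complex of the two partners; each number in a solvent rests on single points at the gas-phase geometries and is set against the gas phase; 0.5 kcal/mol or less counts as about the same. For this saddle point the calculation gives a barrier of 18.3 kcal/mol in the gas phase. With the conductor-like model, acetonitrile raises the barrier by 0.6 kcal/mol; toluene raises it by 0.3 kcal/mol: the second counts as about the same as in the gas phase. With SMD, acetonitrile raises the barrier by 1.1 kcal/mol; toluene raises it by 0.8 kcal/mol. For each solvent the two continuum models, the conductor-like one and SMD, give barriers within 0.5 kcal/mol of each other. Charges are IAO charges. The labelled atoms are C4, N1 and S2 of the nitrile sulfide and C5 and C6 of the alkyne as drawn; C4-C6 and S2-C5 form at them, and C4-N1 and C6-C5 are triple bonds in the reactants and ring bonds in the product. The labelled atoms bear about as much charge, whatever its sign, at the transition state as at the reactant end of the path. Of every 100 steps computed alike whose labelled atoms bear about as much charge, signs aside, at the transition state, acetonitrile in the conductor-like model lowers the barrier in 46, leaves it about the same in 36 and raises it in 18: this step is one of the 18 with the higher barrier; in SMD acetonitrile raises this step's barrier.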